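`C=[C:7](NN)[CH:6]1[O:8][CH:2]1O`

You have four bonds to deal with here, C2-C7, C6-C7, C2-O8 and C6-O8, in the step as drawn: `C=[C:7](NN)[CH:6]1[O:8][CH:2]1O>>C=[C:7](NN)[CH:2](O)[CH:6]=[O:8]`. The bonds that change in this step: a carbon-carbon bond forms, a carbon-carbon bond breaks, a carbon-oxygen bond breaks and a carbon-oxygen single bond becomes a double bond; the members of its class, steps that start from one molecule, drawn from two public data sets and recomputed here, share this pattern. For the class it counts which bonds change and which of them share an atom, nothing else in the molecule; no member has more than 10 non-hydrogen atoms.

What is the starting molecule? It is an epoxide, with a three-membered ring of C2, C6 and O8. What does the ring carry? C2 bears a hydroxyl group and one hydrogen, while C6 bears one hydrogen and the alkenyl carbon C7. And what sits on C7? It has a methylene end, joined by a double bond, and a hydrazinyl group, attached through one nitrogen and ending in an amino nitrogen. Now the changes. C6-C7 breaks and C2-C7 forms, which carries C7, with both its substituents, across from one ring carbon to the other. C2-O8 breaks, which opens the epoxide, and C6-O8 rises to a double bond. Where does that leave you? The product is an open-chain aldehyde: C6 is the aldehyde carbon, and C2 now bears C7 beside its hydroxyl group. At the saddle point the reacting atoms form a ring of four atoms.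

Electronic energies in the gas phase, barriers from the minimum at the reactant end of the path; both levels on geometries from B3LYP-D3(BJ)/def2-SVP. 46.2 kcal/mol at B3LYP/def2-SVP, 45.0 kcal/mol at B3LYP-D3(BJ)/def2-SVP: this step's barrier moves by -1.2 kcal/mol between the two. Among the 107 steps of its class computed alike the median move is -1.2 kcal/mol; between -2.2 kcal/mol and -0.3 kcal/mol lie eight of ten: this step lies inside that span. For a next step of this class computed alike: add the class's median to the barrier at B3LYP/def2-SVP and allow for 1.0 kcal/mol: in eight of ten or more of these steps the sum lay that near the barrier at B3LYP-D3(BJ)/def2-SVP. Two distances for this step: 1.2 kcal/mol between its barriers at B3LYP/def2-SVP and at B3LYP-D3(BJ)/def2-SVP as they stand, 0.0 kcal/mol once the median is added (45.0 kcal/mol): the latter is within the allowance. This step belongs to the 107 steps counted.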